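A: Start at the reactant end, with every bond as drawn: `CC(=O)[C:3](=[O:5])[C@@H:8](C)[Si:2](C)(C)C`. Si2 carries three methyl groups and is bonded to C8. C8 also carries one methyl group, one hydrogen and C3. C3 has a double bond to O5 and a single bond to the carbonyl carbon of the acetyl group.

B: So the two carbonyl carbons are directly bonded, and silicon stands on the carbon next to C3. Now the other side.

A: There we have `CC(=O)/[C:3]([O:5][Si:2](C)(C)C)=[CH:8]/C`. Si2 is bonded to O5, C3 and C8 are joined by a double bond, and the acetyl group is still on C3. C8 keeps its methyl group and its hydrogen.

B: Silicon has four neighbours on both sides, then: three methyl groups and C8 on the left, the same three methyl groups and O5 on the right. O5 goes from one neighbour to two. Read the changing bonds off the two drawings.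

A: Si2-O5 forms and Si2-C8 breaks. C8-C3 rises to a double bond, and C3-O5 drops to a single bond.

B: That leaves four atoms to watch: Si2, C8, C3 and O5. Give the step its name.

A: The step drawn here, read from left to right, is a 1,3-shift of a silyl group from carbon to oxygen.

B: Fix the terms for the numbers.

A: Barriers are counted from the minimum at the reactant end of the path; unless something else is named they are given in electronic energy, in the gas phase, at B3LYP-D3(BJ)/def2-SVP. The bond orders are of Wiberg's kind, in the IAO basis.

B: Follow Si2 along the path, with its bonds to O5 and C8 in view.

A: On the computed path, 24% into the stretch of the path in which the bonds change, the electronic energy at B3LYP-D3(BJ)/def2-SVP in the gas phase stands at 35.2 kcal/mol above the minimum at the reactant end of the path; Si2-O5 is 2.26 Å long (bond order 0.16), Si2-C8 is 2.10 Å long (0.61).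

B: Where does the transition state lie?

A: The transition state comes at 48% of the stretch of the path in which the bonds change.

B: How far have the bond changes come at that saddle point?

A: Judged by how far the bond changes have come at the transition state, 51% on average (under 40% early, over 60% late), the transition state is central; the per cent of the stretch says where it lies on the way, which is another measure. The path runs in one stage.

B: How high is the barrier?

A: The calculation finds a barrier in electronic energy above the minimum at the reactant end of the path at B3LYP-D3(BJ)/def2-SVP in the gas phase that comes to 43.4 kcal/mol. Beside it stands a barrier in electronic energy above the minimum at the reactant end of the path at ωB97M-V/def2-TZVP//B3LYP-D3(BJ)/def2-SVP in the gas phase that comes to 39.3 kcal/mol.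

B: Then take Si2-O5 and Si2-C8 again.

A: On the same path, 49% into the stretch of the path in which the bonds change, the electronic energy at B3LYP-D3(BJ)/def2-SVP in the gas phase stands at 43.5 kcal/mol above the minimum at the reactant end of the path; Si2-O5 is 2.04 Å long (bond order 0.35), Si2-C8 is 2.33 Å long (0.32). The point at 49% of that stretch is not the path's end: its energy stands 60.2 kcal/mol above the minimum at the product end of the path. The calculation gives a reaction energy of -16.7 kcal/mol in electronic energy between the minima at the two ends of the path at B3LYP-D3(BJ)/def2-SVP in the gas phase.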